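The forecaster judged `C/[CH:5]=[C:8](/C)N.C[N:1](C)[CH3:9]>>C[C@H:5]([C:8](C)(N)[CH3:9])[N:1](C)C` a difficult step at first sight. The drawing says what must happen: the methyl carbon C9 leaves N1 for C8, and N1 goes to C5. C9-N1 breaks, C9-C8 forms, N1-C5 forms, and C8-C5 drops to a single bond. The amino group stands on C8. Partner A is `C[N:1](C)[CH3:9]`, which bears N1 and C9, and partner B is `C/[CH:5]=[C:8](/C)N`, which bears C5 and C8.

The forecaster reasoned that a four-membered cyclic passage would give the moving methyl poor overlap. It argued that N1 would have to attack C5 while its own bond to C9 was stretching. The forecaster expected the amino group to push electron density onto C5. It reasoned that N1 would then be a nucleophile arriving at a nucleophilic carbon. It concluded that this mismatch would leave the four-centre arrangement with no polar help and would push the barrier up. The forecaster reasoned that tightly coupled bond changes would place the transition state midway along the path. It expected the forming C9-C8 distance to exceed the forming N1-C5 distance because the methyl should pass through a nearly planar carbon.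

What has to be known to test all this? First the geometry of the saddle point, then the bonding there, then the energy. Begin with the bond that must break. It starts from a C9-N1 distance of 1.45 Å at the reactant end of the path and reaches a C9-N1 distance of 1.89 Å at the transition state.

How long is the forming bond to the methyl at that point? The optimised structure has a C9-C8 distance of 2.44 Å. The forecast of 2.15 Å for C9-C8 is 0.29 Å shorter than the calculated value. The finished bond stands at a C9-C8 distance of 1.53 Å at the product end of the path.

And the other forming bond? The saddle point holds an N1-C5 distance of 1.52 Å at the transition state. The forecast of 2.05 Å for N1-C5 is 0.53 Å longer than the calculated value. The finished bond stands at an N1-C5 distance of 1.47 Å at the product end of the path.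

Lengths alone leave open how much bonding is present, so a second measure is needed. By bond order is meant the Wiberg bond order in the IAO basis, by charge the IAO charge, at B3LYP-D3(BJ)/def2-SVP. The saddle point carries a C9-C8 bond order of 0.37 at the transition state, an N1-C5 bond order of 0.88 and a C9-N1 bond order of 0.53. The former double bond stands at a C8-C5 bond order of 1.03.

How far has each bond travelled? C9-C8 has made 37% of its change in bond order. N1-C5 has made 89% of its change in bond order. C9-N1 has made 48% of its change in bond order. On average the three forming and breaking bonds stand at 58% of their change in bond order. The blind forecast that the transition state would be central holds: the saddle point is central.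

Is there any sign of a halt along the way? Along the path the bonds change in one stage. The sequence still needs stating: along the path C9-C8 lags behind N1-C5, and along the path C9-N1 lags behind N1-C5. As one figure for this, the calculation offers a synchronicity of 0.74 at the transition state.

Does charge pass between the molecules? Partner A has given up 0.26 e of charge at the transition state, and partner B has taken up 0.26 e of charge at the transition state.

Only the energy remains, and it needs a convention: the level is ωB97M-V/def2-TZVP//B3LYP-D3(BJ)/def2-SVP in the gas phase and the energies are given in electronic energy, unless something else is named; a barrier is counted from the separated molecules. Which pair of frontier orbitals stands closer? The gap from the HOMO of partner A to the LUMO of partner B at B3LYP-D3(BJ)/def2-SVP, 6.9 eV, is larger than the gap from the HOMO of partner B to the LUMO of partner A at B3LYP-D3(BJ)/def2-SVP, 6.6 eV.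

What does it cost to bring each molecule into shape? Partner A needs 42.4 kcal/mol of electronic energy to distort partner A into its transition-state shape at B3LYP-D3(BJ)/def2-SVP in the gas phase. Partner B needs 53.5 kcal/mol of electronic energy to distort partner B into its transition-state shape at B3LYP-D3(BJ)/def2-SVP in the gas phase. Against these stands an electronic interaction energy of -15.0 kcal/mol between the two distorted partners at the transition state at B3LYP-D3(BJ)/def2-SVP in the gas phase. The 42.4 kcal/mol of electronic energy to distort partner A, the 53.5 kcal/mol of electronic energy to distort partner B and the electronic interaction energy of -15.0 kcal/mol between them add up to the barrier of 80.9 kcal/mol in electronic energy above the separated molecules at B3LYP-D3(BJ)/def2-SVP in the gas phase.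

How high, then, is the step by the text's own convention? The calculation arrives at a barrier of 86.3 kcal/mol in electronic energy above the separated molecules at ωB97M-V/def2-TZVP//B3LYP-D3(BJ)/def2-SVP in the gas phase. The blind forecast of 58.0 kcal/mol for the barrier in electronic energy above the separated molecules at ωB97M-V/def2-TZVP//B3LYP-D3(BJ)/def2-SVP in the gas phase lies 28.3 kcal/mol under the calculated value.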